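Pencils out, please. What sits on the reacting atoms? Take the alkene `C=C(C)[N+](=O)[O-]`, in labelled form `C[C:9]([N+](=O)[O-])=[CH2:3]`. C9 carries a methyl group and a nitro group, and C3, joined to it by the double bond, is a bare methylene. Now take the nitrone partner, here `COC(=O)C[N+:6](=[CH2:7])[O-:2]`. N6 stands in the middle of it and carries the formal positive charge. It is bonded to O2, which carries the formal negative charge, and double-bonded to C7, a methylene carbon. N6 also holds a third group, and you should keep your eye on that one.

What happens to these atoms? Write out the whole change for one member: `COC(=O)C[N+:6](=[CH2:7])[O-:2].C[C:9]([N+](=O)[O-])=[CH2:3]>>COC(=O)C[N:6]1[CH2:7][C@:9](C)([N+](=O)[O-])[CH2:3][O:2]1`. Two bonds form, C7-C9 and O2-C3. C7-N6 drops to a single bond, and C9-C3 drops to a single bond. The reacting atoms form a ring of five atoms at the transition state. The drawn product `COC(=O)C[N:6]1[CH2:7][C@:9](C)([N+](=O)[O-])[CH2:3][O:2]1` holds a five-membered ring, and you can walk round it from N6 to C7, C9, C3, O2 and back to N6. C9 now carries the methyl group, the nitro group, C7 and C3. All four members make these same bonds on the same alkene.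

What differs, then? The group on N6, and nothing else. That group stands directly on N6, and its attached atom lies two bonds from O2 and two bonds from C7. The (methoxycarbonyl)methyl member has `[CH2:7]=[N+:6]([O-:2])CC(=O)OC`, with a methylene on N6 and an ester group on that methylene. The cyclopropyl member has `[CH2:7]=[N+:6]([O-:2])C1CC1`, with N6 bonded directly to a carbon of a three-membered ring. The ethyl member has `[CH2:7]=[N+:6]([O-:2])CC`, with a methylene on N6 and a methyl group on that methylene. The allyl member has `C=CC[N+:6](=[CH2:7])[O-:2]`, with a methylene on N6 and a carbon-carbon double bond beyond it.

How would you sort them? Three of the four place a methylene on N6, and the cyclopropyl member places a ring carbon there. Among those three, the next atom along is a saturated carbon in the ethyl member. In the allyl member and the (methoxycarbonyl)methyl member it is a doubly bonded carbon.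

What should all this do to the barrier? The forecaster reasoned that the nitro group would leave the alkene poor in electrons. It reasoned that the barrier should then fall as the nitrone became a better donor. The forecaster expected that the ethyl group, with no withdrawing character, would give the richest nitrone and the lowest barrier. The forecaster thought that the cyclopropyl member would lie just above ethyl. Its bent bonds might donate, but its branched and stiffer shape should cost it a little. The forecaster argued that the double bond of the allyl group would withdraw weakly and put that member slightly above the saturated groups. The forecaster expected that the ester carbonyl would withdraw clearly and give the (methoxycarbonyl)methyl member the highest barrier.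

Now for the numbers. From here on, barriers are counted from the separated molecules; unless something else is named they are given in electronic energy, in the gas phase, at ωB97M-V/def2-TZVP//B3LYP-D3(BJ)/def2-SVP. The blind forecast that the barriers would rise in the order the ethyl member, the cyclopropyl member, the allyl member and the (methoxycarbonyl)methyl member does not hold: in rising order of the barrier in electronic energy above the separated molecules at ωB97M-V/def2-TZVP//B3LYP-D3(BJ)/def2-SVP in the gas phase: the (methoxycarbonyl)methyl member, 4.7 kcal/mol, and the allyl member, 4.8 kcal/mol, about the same; the ethyl member, 6.0 kcal/mol; the cyclopropyl member, 7.9 kcal/mol. The four barriers span a range of 3.2 kcal/mol between the lowest and the highest value of the barrier in electronic energy above the separated molecules at ωB97M-V/def2-TZVP//B3LYP-D3(BJ)/def2-SVP in the gas phase in the series.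

Which other quantity might go with these barriers? Try the energy of the whole reaction, one member at a time. The calculation gives a reaction energy of -37.9 kcal/mol in electronic energy between the separate, relaxed molecules of the two sides at ωB97M-V/def2-TZVP//B3LYP-D3(BJ)/def2-SVP in the gas phase for the (methoxycarbonyl)methyl member. Beside it stands a reaction energy of -34.6 kcal/mol in electronic energy between the separate, relaxed molecules of the two sides at ωB97M-V/def2-TZVP//B3LYP-D3(BJ)/def2-SVP in the gas phase for the cyclopropyl member. Next comes a reaction energy of -33.6 kcal/mol in electronic energy between the separate, relaxed molecules of the two sides at ωB97M-V/def2-TZVP//B3LYP-D3(BJ)/def2-SVP in the gas phase for the ethyl member. The remaining case has a reaction energy of -35.5 kcal/mol in electronic energy between the separate, relaxed molecules of the two sides at ωB97M-V/def2-TZVP//B3LYP-D3(BJ)/def2-SVP in the gas phase for the allyl member.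

Does the reaction energy go along with the barrier here?

Among the four members, in every pair that differs in both, the lower barrier in electronic energy above the separated molecules at ωB97M-V/def2-TZVP//B3LYP-D3(BJ)/def2-SVP in the gas phase goes with the lower reaction energy between the separate, relaxed molecules of the two sides; in two further pairs the barrier differs though the reaction energy does not.

Now look at the new bonds at the transition state. For the carbon-carbon bond in the making, in rising order of the length of C7-C9 at the transition state: the cyclopropyl member, 2.19 Å; the allyl member, 2.24 Å, and the ethyl member, 2.24 Å, and the (methoxycarbonyl)methyl member, 2.26 Å, about the same. And the carbon-oxygen bond in the making? The optimised structures have O2-C3 measuring 1.89 Å at the transition state of the (methoxycarbonyl)methyl member and O2-C3 measuring 1.92 Å at the transition state of the cyclopropyl member. Beside these stand O2-C3 measuring 1.91 Å at the transition state of the ethyl member and O2-C3 measuring 1.90 Å at the transition state of the allyl member.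

How far has each new bond come in terms of bonding? Here the bond orders are of Wiberg's kind, in the IAO basis, at B3LYP-D3(BJ)/def2-SVP. C7-C9 stands at 32% of its change in bond order at the transition state of the (methoxycarbonyl)methyl member, and O2-C3 stands at 50% of its change in bond order. Next, C7-C9 stands at 37% of its change in bond order at the transition state of the cyclopropyl member, and O2-C3 stands at 48% of its change in bond order. In the same way, C7-C9 stands at 34% of its change in bond order at the transition state of the ethyl member, and O2-C3 stands at 48% of its change in bond order. Finally, C7-C9 stands at 33% of its change in bond order at the transition state of the allyl member, and O2-C3 stands at 49% of its change in bond order.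

Where does that put the saddle point on the path? The transition state is central in all four members.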